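Two new bonds have to be made in `CCC(=O)[N-:9][N+:8](C)=[CH2:7].C[C:2]#[CH:6]>>CCC(=O)[N:9]1[N:8](C)[CH2:7][C:2](C)=[CH:6]1`: C7-C2 and N9-C6. Nothing beyond the drawing is granted yet, so read the drawing closely. In `CCC(=O)[N-:9][N+:8](C)=[CH2:7]`, N9 carries the negative formal charge and the propanoyl group, N8 carries the positive formal charge and a methyl group, and C7 is the methylene end, drawn double to N8. In `C[C:2]#[CH:6]`, C2 bears the methyl group and C6 is the terminal carbon with its hydrogen. On the right, C7-N8 drops to a single bond, and C2-C6, drawn triple on the left, is drawn double. C7 now stands joined to C2, and N9 to C6. N8 keeps its methyl group, N9 its propanoyl group, C2 its methyl group and C6 its hydrogen. The drawn product, `CCC(=O)[N:9]1[CH:6]=[C:2](C)[CH2:7][N:8]1C`, holds a ring of five atoms. The atoms to watch are C7, C2, N9 and C6.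

As drawn, from left to right, this step is a 1,3-dipolar cycloaddition of an azomethine imine to an alkyne.

A sceptic asks for lengths and energies, which the drawing leaves open. Throughout, the setting, unless another is named: electronic energy, B3LYP-D3(BJ)/def2-SVP, the gas phase, with a barrier measured from the complex of the two partners. The bond orders are of Wiberg's kind, in the IAO basis and the charges are IAO charges.

Take the two pairs, C7 with C2 and N9 with C6: how far apart do they stand near the opening of the stretch, and at what energy? The point at 4% of the stretch of the path in which the bonds change has an electronic energy at B3LYP-D3(BJ)/def2-SVP in the gas phase of 8.0 kcal/mol above the complex of the two partners, with 2.68 Å for C7-C2 (bond order 0.07), 2.53 Å for N9-C6 (0.08).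

Keep an eye on C7 and N9. Where does the transition state lie? The transition state is reached at 32% of the stretch of the path in which the bonds change. Does that per cent also say how far the bond changes have come? Judged by how far the bond changes have come at the transition state, 25% on average (under 40% early, over 60% late), the transition state is early; the per cent of the stretch says where it lies on the way, which is another measure. And how high does this transition state stand? The calculation finds a 12.8 kcal/mol barrier in electronic energy above the complex of the two partners at B3LYP-D3(BJ)/def2-SVP in the gas phase, and beside it stands a 16.0 kcal/mol barrier in electronic energy above the complex of the two partners at ωB97M-V/def2-TZVP//B3LYP-D3(BJ)/def2-SVP in the gas phase. The path has a single stage.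

Back to C7-C2 and N9-C6: what lengths and bond orders do they reach near the close of the stretch? The point at 97% of the stretch of the path in which the bonds change has an electronic energy at B3LYP-D3(BJ)/def2-SVP in the gas phase of 41.2 kcal/mol below the complex of the two partners, with 1.53 Å for C7-C2 (bond order 0.97), 1.55 Å for N9-C6 (0.98). At 97% of that stretch the path is not yet at its end: the energy there lies 16.4 kcal/mol above the minimum at the product end of the path. The calculation gives a -57.6 kcal/mol reaction energy in electronic energy between the minima at the two ends of the path at B3LYP-D3(BJ)/def2-SVP in the gas phase.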